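A: On seeing `[C@]1(CCc2c3c(ccc(c3)OC)ncc2)(O)CO[C@@H]2[C@@H]([N:6](Cc3ccc(C)cc3)CCC[CH2:9][Br:4])CO[C@H]12>>c1cc(C)ccc1C[N+:6]1([CH2:9]CCC1)[C@@H]1[C@H]2OC[C@@]([C@H]2OC1)(CCc1c2c(ncc1)ccc(OC)c2)O.[Br-:4]`, the forecaster pictured N6 attacking C9 from the back side, with bromide leaving. What happens here is a displacement of bromide by an amine of the same chain, which closes a ring.

B: What does the drawing give for N6 and C9?

A: Besides the four-carbon chain, N6 carries a methylbenzyl group and a carbon of the fused bicyclic ether. C9 is the terminal carbon of the chain and bears the bromine. In the product N6 has a positive formal charge, and bromide stands as the anion.

B: How did the forecaster judge N6 as a nucleophile?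

A: It judged N6 a good nucleophile. The forecaster thought the ether oxygens would reduce that slightly by a mild inductive pull.

B: And the ring closure itself?

A: The forecaster reasoned that the closure would bend the nitrogen-carbon-bromine angle away from linear and cost some energy. It argued that the reactant would need little pre-organisation.

B: What about the gas phase?

A: The forecaster reasoned that in the gas phase a neutral reactant would have to reach a strongly dipolar transition state. It expected that to keep the barrier up and make the transition state late. It thought the electrostatic attraction of bromide to the ammonium centre would offer some relief.

B: And the lengths?

A: It expected C9-Br4 to be strongly stretched at a late transition state. The forecaster expected N6-C9 to be fairly short there, though longer than in the product.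

B: What does the calculation say?

A: The source of the geometries and energies is the neural network potential OrbMol v2. Numbers mean gas-phase electronic energy, measured from the path's first minimum.

B: How high is the barrier, then?

A: This step has a barrier of 26.2 kcal/mol. The blind guess of 24.0 kcal/mol for the barrier proved 2.2 kcal/mol too low. The path was traced from a single starting conformer.

B: And the energy balance of the step?

A: The step comes with a reaction energy of 1.7 kcal/mol, between the two end minima, with the products together as an ion pair.

B: Now the breaking bond.

A: The optimised structures have C9-Br4 of length 1.95 Å in the path's first minimum and C9-Br4 measuring 2.51 Å at the saddle. The guess of 2.55 Å for C9-Br4 turned out 0.04 Å too long.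

B: How much bonding do the two bonds show at the transition state?

A: Bond orders are Wiberg values, computed with GFN2-xTB. The saddle point carries a bond order of 0.54 for C9-Br4 in the transition state and a bond order of 0.35 for N6-C9.

B: And the length of the forming bond?

A: The computed geometries give N6-C9 measuring 2.01 Å at the saddle and N6-C9 measuring 1.51 Å at the end of the path. The blind guess of 2.05 Å for N6-C9 in the transition state ended up 0.04 Å too long. The potential imitates ωB97M-V with def2-TZVPD. The reaction energy is uphill only because nothing solvates the ions in the gas phase: in a polar solvent such a ring closure runs downhill, to the ammonium salt.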